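The bonds to be made and changed carry their atom labels in `C[Si](C)(C)[CH:6]=[N+:9]=[N-:1].C[C:7]1=[CH:4]C1>>C[Si](C)(C)[C@H:6]1[N:9]=[N:1][C@H:4]2C[C@@:7]12C`. The step drawn here, read from left to right, is a 1,3-dipolar cycloaddition of a diazo compound to an alkene. C6-C7 and N1-C4 are the new bonds, and C6-N9 and C7-C4 each drop to a single bond. On the left stand two molecules. The diazo compound `C[Si](C)(C)[CH:6]=[N+:9]=[N-:1]` is trimethylsilyldiazomethane: C6 carries the trimethylsilyl group and one hydrogen and is doubly bonded to N9, which has a formal plus charge, while the end nitrogen N1 has a formal minus charge. The alkene `C[C:7]1=[CH:4]C1` is methylcyclopropene, a three-membered carbon ring in which C7 carries a methyl group and is doubly bonded to C4, which carries one hydrogen; the third ring atom is a methylene carbon. On the right stands one molecule, `C[C@@:7]12C[C@@H:4]1[N:1]=[N:9][C@@H:6]2[Si](C)(C)C`, with no formal charges. Its five-membered ring holds C6, N9, N1, C4 and C7, with a double bond between the two nitrogens, and it shares the edge between C4 and C7 with the three-membered ring. C7 now has four carbon neighbours: the methyl carbon, the methylene carbon, C4 and C6. C6, C4 and C7 are drawn as stereocentres. The geometries come from B3LYP-D3(BJ)/def2-SVP and stay the same at both levels; the comparison is of electronic energies in the gas phase; each reaction energy is taken between the separate, relaxed molecules of the two sides. At B3LYP-D3(BJ)/def2-SVP this step's reaction energy is -51.0 kcal/mol; at B3LYP-D3(BJ)/def2-TZVP it is -45.9 kcal/mol; the shift is +5.1 kcal/mol. Over 719 counted steps of this class, the median shift is +4.7 kcal/mol and eight of ten fall between +3.8 kcal/mol and +6.3 kcal/mol; this step, one of those counted, lies inside that span. Given a further step of the class, the class's rule gives its reaction energy at B3LYP-D3(BJ)/def2-TZVP as the one at B3LYP-D3(BJ)/def2-SVP plus 4.7 kcal/mol, with a margin of 1.6 kcal/mol, that span's farthest reach from its median; it is the shift's spread that the margin measures: how near either level comes to the true value is another matter. On this step: -51.0 kcal/mol plus 4.7 kcal/mol gives -46.3 kcal/mol, where B3LYP-D3(BJ)/def2-TZVP gives -45.9 kcal/mol, 0.4 kcal/mol away, inside the margin. B3LYP-D3(BJ)/def2-TZVP puts this step's reaction energy too high: on the same geometries ωB97M-V/def2-TZVP gives -55.5 kcal/mol.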